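`C[C:2]1=[C:8](C)[CH2:4][CH2:6]1`

The bonds to be made and broken, named by their labels C4-C6, C4-C8, C8-C2 and C6-C2, can all be read from `C[C:2]1=[C:8](C)[CH2:4][CH2:6]1>>C[C:2]([C:8](C)=[CH2:4])=[CH2:6]`. Its class: steps of two public data sets, computed anew, in which bonds between the same elements form, break and change their order in the same pattern.

What is the molecule on the left? It is a cyclobutene, a neutral hydrocarbon. Its four-membered ring runs through C2, C8, C4 and C6 in that order, with the double bond between C8 and C2 and single bonds around the rest of the ring.

What sits at these atoms? C2 and C8 each carry one methyl group and bear no hydrogen. C4 and C6 are methylene carbons, each with two hydrogens and no other substituent. Neither methyl carbon bears a label, and the bonds to them stay as drawn on both sides of the reaction.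

Which bond is lost? C4-C6 breaks. It is the one ring bond that touches neither C2 nor C8, and it joins the two methylene carbons, so the ring opens.

What becomes of the remaining three bonds? C8-C2 drops to a single bond. C4-C8 rises to a double bond, and C6-C2 rises to a double bond.

What stands on the right? It is an open-chain diene, an isomer of the reactant, with one molecule on each side of the arrow. What is new in it is the pair of double bonds C4-C8 and C6-C2, joined through C8-C2. C4 and C6 now end the chain as methylene groups, and C2 and C8 each bear a methyl group.

On geometries from B3LYP-D3(BJ)/def2-SVP throughout: electronic energies in the gas phase, with barriers from the minimum at the reactant end of the path. The barrier of this step: 39.8 kcal/mol at M06-2X/def2-TZVP; 39.8 kcal/mol at ωB97M-V/def2-TZVP; the move, 0.0 kcal/mol. The 40 steps of its class computed alike show +0.7 kcal/mol in the median for that change, eight of ten between 0.0 kcal/mol and +1.0 kcal/mol: this step lies at the lower edge of that span. A next step of this class computed alike: its barrier at M06-2X/def2-TZVP plus the class's median, give or take 0.7 kcal/mol, is what to expect at ωB97M-V/def2-TZVP: it held in eight of ten or more of these steps. On this step itself 39.8 kcal/mol with the median added gives 40.5 kcal/mol, 0.7 kcal/mol from the 39.8 kcal/mol at ωB97M-V/def2-TZVP: within that allowance; with nothing added the two barriers lie 0.0 kcal/mol apart; this step is itself among the 40 steps counted.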